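`CO[C:4](=O)[C@@:9]1(C)[CH:5]=[CH:2][CH:7]=[C:3]1C1CC1`

The drawn structures already say much about this case. In the reactant, ring carbon C9 carries a methyl group and the ester group, which is attached through C4. Its ring neighbour C3 carries a cyclopropyl group, and the five-membered ring is completed by C5, C2 and C7. The step as drawn is `CO[C:4](=O)[C@@:9]1(C)[CH:5]=[CH:2][CH:7]=[C:3]1C1CC1>>CO[C:4](=O)[C@@:3]1(C2CC2)[C:9](C)=[CH:5][CH:2]=[CH:7]1`.

As drawn, from left to right, this step is a [1,5]-sigmatropic shift of an acyl group around a cyclopentadiene ring.

C4-C9 breaks and C4-C3 forms. C9-C5 and C7-C2 each rise to a double bond, while C3-C7 and C2-C5 each drop to a single bond.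

From these structures alone, the forecaster pictured C4 bridging C9 and C3 in one transition state. The forecaster reasoned that the ester carbonyl could accept electron density from the ring in that bridged geometry. That should bring the barrier below the one a plain alkyl group would face. The forecaster judged that a carbon-carbon sigma bond would have to be largely broken at a quaternary centre, which would keep the step demanding.

For the energy of the step, the forecaster weighed each substituent in its new position. The forecaster reasoned that cyclopropyl conjugation with the diene would be lost. It expected the methyl group on a doubly bonded carbon to offer a smaller stabilisation. It also expected the cyclopropyl group to press on the ester at the quaternary centre. The product should then lie somewhat above the reactant, and only slightly, given that the two isomers would share one skeleton and bonding pattern.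

Here the level is ωB97M-V/def2-TZVP//B3LYP-D3(BJ)/def2-SVP in the gas phase, energies are told in electronic energy and a barrier is measured from the reactant at its lowest located minimum, save where something else is named.

For the saddle point, the calculation gives a 33.6 kcal/mol barrier above the reactant at its lowest located minimum, in electronic energy at ωB97M-V/def2-TZVP//B3LYP-D3(BJ)/def2-SVP in the gas phase. The blind forecast of 27.0 kcal/mol for the barrier in electronic energy above the reactant at its lowest located minimum at ωB97M-V/def2-TZVP//B3LYP-D3(BJ)/def2-SVP in the gas phase proved 6.6 kcal/mol too low.

The first rung of the series yields a 32.2 kcal/mol barrier above the reactant at its lowest located minimum, in electronic energy with zero-point energy at ωB97M-V/def2-TZVP//B3LYP-D3(BJ)/def2-SVP in the gas phase. The next rung shows a 32.0 kcal/mol barrier above the reactant at its lowest located minimum, in enthalpy at ωB97M-V/def2-TZVP//B3LYP-D3(BJ)/def2-SVP in the gas phase.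

The free energy of activation is the difference in free energy between the saddle point and the reactant, the quantity that enters the rate of a step.

In its harmonic form, the climb comes to a 32.9 kcal/mol barrier above the reactant at its lowest located minimum, in free energy (harmonic, 1 atm) at ωB97M-V/def2-TZVP//B3LYP-D3(BJ)/def2-SVP in the gas phase. A change of standard state gives a 32.9 kcal/mol barrier above the reactant at its lowest located minimum, in free energy (harmonic, 1 M) at ωB97M-V/def2-TZVP//B3LYP-D3(BJ)/def2-SVP in the gas phase. A separate treatment of the soft vibrations gives a 32.4 kcal/mol barrier above the reactant at its lowest located minimum, in free energy (low modes after Grimme, 1 atm) at ωB97M-V/def2-TZVP//B3LYP-D3(BJ)/def2-SVP in the gas phase, and its counterpart at the other standard state gives a 32.4 kcal/mol barrier above the reactant at its lowest located minimum, in free energy (low modes after Grimme, 1 M) at ωB97M-V/def2-TZVP//B3LYP-D3(BJ)/def2-SVP in the gas phase.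

The count also depends on where it starts, and the path has a starting minimum of its own, which carries a 32.4 kcal/mol barrier above the minimum at the reactant end of the path, in electronic energy at ωB97M-V/def2-TZVP//B3LYP-D3(BJ)/def2-SVP in the gas phase.

The step ends in the isomer that bears the ester group and the cyclopropyl group on C3 and the methyl group on C9. The path has a reaction energy that comes to 0.4 kcal/mol between the minima at the two ends of the path, in electronic energy at ωB97M-V/def2-TZVP//B3LYP-D3(BJ)/def2-SVP in the gas phase. The isomers show a reaction energy that comes to 1.3 kcal/mol between the reactant and the product, each at its lowest located minimum, in electronic energy at ωB97M-V/def2-TZVP//B3LYP-D3(BJ)/def2-SVP in the gas phase. The geometry level offers a reaction energy that comes to 0.6 kcal/mol between the minima at the two ends of the path, in electronic energy at B3LYP-D3(BJ)/def2-SVP in the gas phase. The blind forecast of 2.0 kcal/mol for the reaction energy in electronic energy between the reactant and the product, each at its lowest located minimum at ωB97M-V/def2-TZVP//B3LYP-D3(BJ)/def2-SVP in the gas phase proved 0.7 kcal/mol too high, which counts as a hit.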